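This molecule holds a saturated cyclohexane ring and a benzene ring, and they are not fused: an open chain joins them.

`C=C(C[CH2:6][C@H:1]1[C@@H:5]([CH3:7])[CH2:3][CH2:8][CH2:9][C:10]1([CH3:2])[CH3:4])[C@H](O)Cc1c(O)cc(C)c(C=O)c1O`

That chain leaves the cyclohexane at C1 through C6 and runs on through a further methylene to an alkene carbon bearing a terminal methylene. It continues to a carbon holding a hydroxyl, then to another methylene, and ends on the benzene between its hydroxyl groups. The benzene also bears a methyl and an aldehyde. The moving part is the cyclohexane, C1-C5-C3-C8-C9-C10, with the methyl C7 on C5 and the methyl pair C2 and C4 on C10. No bond forms or breaks: this is a cyclohexane ring leaving its chair. The other ring carbons, C3, C8 and C9, are plain methylenes. A neural network potential named OrbMol v2 provided energies and geometries. C6 on C1 is equatorial, C7 on C5 is axial, C2 on C10 is equatorial and C4 on C10 is axial in the starting chair.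

The forecaster began from a plain cyclohexane and judged that this ring would leave its chair at a lower cost, because its starting chair already carried strain. C5 and C10 were both bonded to C1, so the forecaster saw the methyls C7 and C4 pointing the same way and pressing on each other across C1. The forecaster saw no easy escape in inverting, in the mistaken belief that the other chair would push the long chain C6 against C2 and still keep a severe contact; in that chair C6 and C2 would in fact be trans-diaxial and point away from each other. Twisting, the forecaster reasoned, would swing C7 and C4 apart and leave C6 in a roomy place, although C10 with its methyl pair and the packed C1-C5 bond would bring fresh eclipsing and gauche contacts. The barrier was expected to fall by less than the end energy, because the torsions around C1, C5 and C10 had to pass near eclipsing on the way over, the substituents on those carbons would resist, and only part of the methyl contact would be relieved there. The benzene ring, its hydroxyl groups and its aldehyde were set aside as spectators.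

From the chair the ring moves to a twist-boat. Barriers count from the starting minimum, as gas-phase electronic energy. The ring passes over a barrier of 9.6 kcal/mol. The barrier belongs to one initial conformer. The guess for the barrier, 8.5 kcal/mol, was 1.1 kcal/mol too low. Counted from the start, the final form is 4.6 kcal/mol higher, and the ring then has a return barrier of 5.0 kcal/mol ahead of it. On end minus start the forecaster said 2.5 kcal/mol, which is 2.1 kcal/mol too low. The total pucker of the ring reads 0.57 Å at the saddle, against 0.55 Å in the chair and 0.76 Å in the twist-boat. The potential was built to copy ωB97M-V/def2-TZVPD. The chain from C6 and the benzene ring at its far end ride along on the cyclohexane through this step. The inverted chair lies beyond this step and was left out. Whether this chair is the lower of the two was not computed.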